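`c1ccc([C:2]#[N+:5][N-:4][C:8](c2cccnc2)=[CH2:1])cc1>>c1ccc([C:2]2=[N:5][N:4]=[C:8](c3cccnc3)[CH2:1]2)cc1`

`Clc1ccccc1[C:8](=[CH2:1])[N-:4][N+:5]#[C:2]c1ccccc1>>Clc1ccccc1[C:8]1=[N:4][N:5]=[C:2](c2ccccc2)[CH2:1]1`

The pair shown is made of two reactions of a single class: each time, from left to right as drawn, a 1,5-electrocyclisation of an N-vinyl nitrile imine.

One group is all that separates the two drawings: the 3-pyridyl member has a 3-pyridyl ring on C8, and the 2-chlorophenyl member has a 2-chlorophenyl ring in that spot. On the left-hand side of each reaction stands an open chain. A phenyl ring sits on C2, C2 is triple-bonded to N5, N5 is bonded to N4, N4 is bonded to C8, and C8 is double-bonded to the methylene end, C1. As drawn, N5 carries a plus charge and N4 a minus charge. The right-hand side is an uncharged molecule with a five-membered ring. That ring runs through C2, N5, N4, C8 and C1.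

The new bond is C2-C1, and it closes the ring. No pair of atoms joined on the left-hand side comes apart on the right-hand side. Of the bonds already there, C2-N5 is triple on the left-hand side and double on the right-hand side, N4-C8 rises to a double bond, and C8-C1 drops to a single bond.

The changed group sits directly on C8 on each side, and C8 is an atom whose bonds change. In the 2-chlorophenyl member, the chlorine stands on the ring carbon next to the one bonded to C8. In the 3-pyridyl member, one ring carbon separates the ring nitrogen from the carbon bonded to C8.

What is compared throughout is the reaction energy at B3LYP-D3(BJ)/def2-SVP in the gas phase; reaction energies are ranked with their signs, the more negative being the lower, and not ranked at 1.0 kcal/mol or less apart; the structures of reactants and products were optimised once, at B3LYP-D3(BJ)/def2-SVP, and their harmonic frequencies come from that level too; one definition serves both members: right-hand side less left-hand side, taken between the reactant and the product, each at its lowest located minimum; a molecule's zero-point-corrected energy takes in, beside the electronic energy, the energy that its harmonic vibrations keep at absolute zero.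

The 3-pyridyl member's reaction energy in electronic energy amounts to -41.9 kcal/mol, the 2-chlorophenyl member's to -44.4 kcal/mol: the 2-chlorophenyl member is lower in reaction energy by 2.5 kcal/mol.

In the zero-point-corrected energy, -40.3 kcal/mol is computed as the reaction energy of the 3-pyridyl member, -42.6 kcal/mol as that of the 2-chlorophenyl member; the difference comes to 2.3 kcal/mol, and the lower value belongs to the 2-chlorophenyl member.

The difference, the 2-chlorophenyl member's reaction energy less the 3-pyridyl member's, is what a formal exchange would cost or give: the 2-chlorophenyl member's reaction forwards together with the 3-pyridyl member's backwards.

As the kind of energy changes, the 3-pyridyl member's reaction energy shifts by +1.6 kcal/mol, the 2-chlorophenyl member's by +1.8 kcal/mol; the difference between the two changes by 0.2 kcal/mol, from -2.5 kcal/mol to -2.3 kcal/mol.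

From 59 reactions of this class 86 pairs were formed and counted: the median sizes are 1.6 kcal/mol for the shift of a reaction energy and 0.1 kcal/mol for the change of a difference; in eight pairs out of ten the change stays at 0.2 kcal/mol or less; of 54 pairs with a lower member in electronic energy, that member is still the lower in the zero-point-corrected energy in 52, the other one in none, and the call is too close in 2; the pairs counted for the class include this pair.

On a further pair from this class, take the difference as it stands in electronic energy and use that value in the zero-point-corrected energy: eight pairs out of ten stay within 0.2 kcal/mol; the ranking is kept in 52 of 54 ranked pairs; a difference changes by 0.1 kcal/mol in the median, a reaction energy on its own shifts by 1.6 kcal/mol: at least twice as much; what is measured is the change of the kind of energy, not the error of the harmonic treatment.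

Carried over unchanged, this pair's difference would be off by 0.2 kcal/mol, within the 0.2 kcal/mol allowed; the 2-chlorophenyl member stays the lower member, in electronic energy and in the zero-point-corrected energy.

How often such an estimate holds was counted on some computed cases of the class; for further cases it may hold less often.

The electronic reaction energies are better taken from ωB97M-V/def2-TZVP, which on the same geometries gives -52.4 kcal/mol for the 3-pyridyl member and -53.6 kcal/mol for the 2-chlorophenyl member. With zero-point energy, by the same corrections as above, they become -50.8 kcal/mol for the 3-pyridyl member and -51.8 kcal/mol for the 2-chlorophenyl member, so there the two reaction energies are too close to rank.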